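On seeing the two structures, the forecaster thought of a dipole adding across a carbon-carbon double bond. To fix the names: partner A is `COC(=O)[CH:8]=[N+:2]=[N-:4]`, which bears N2, N4 and C8, and partner B is `[CH2:5]=[CH:9]C(N)=O`, which bears C5 and C9. As drawn, two bonds form, C8-C9 and N4-C5, and a five-membered ring closes with an ester group on C8 and an amide group on C9.

What did the forecaster make of the groups? The forecaster reasoned that the filled orbital of the dipole should weigh heaviest on C8, and that the empty orbital of the alkene should weigh heaviest on the unsubstituted C5. The forecaster judged that the pairing asked about, C8 to C9 and N4 to C5, would be the poorer orbital match, and that the amide next to the ester would add to the cost. The forecaster expected this to push the barrier up, and it reasoned that the entropic price of joining two molecules would come on top. On geometry, the forecaster thought that C8 would be the more nucleophilic end, so the carbon-carbon contact should be the tighter of the two. The forecaster expected the neighbouring groups at C9 to keep that contact somewhat stretched, and it expected the nitrogen-carbon contact to the bare methylene end to be longer still. The forecaster pictured the bond making as midway along, so its guess for the transition state was central.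

What has to be known before any of this can be weighed? To begin with, whether there is one saddle point at all. In the calculation, the path runs in one stage, and the reacting atoms form a ring of five atoms at a saddle point that carries a single imaginary frequency of 447i cm-1.

How close has the carbon-carbon contact come? The optimised structure has a C8-C9 distance of 2.27 Å at the transition state. The forecast of 2.30 Å for C8-C9 came out 0.03 Å too long, which counts as a hit.

And the contact between nitrogen and the methylene end? Here the same structure shows an N4-C5 distance of 2.06 Å. On this second distance, the forecast of 2.45 Å for N4-C5 came out 0.39 Å too long.

Distances alone do not say how much bond there is, so a measure is needed: by bond order is meant the Wiberg bond order in the IAO basis, by charge the IAO charge, at B3LYP-D3(BJ)/def2-SVP. By that measure the saddle point has a C8-C9 bond order of 0.34 at the transition state and an N4-C5 bond order of 0.42. How much of the whole change is that? The answer comes as a mean: on average the two forming bonds stand at 39% of their change in bond order. As for where the saddle point lies on the path, the blind forecast that the transition state would be central does not hold: the saddle point is early.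

What does it cost to bring each molecule into that shape? A convention for the energies must come before the answer: unless something else is named, an energy here is a free energy (low modes after Grimme, 1 M) at ωB97M-V/def2-TZVP on geometries from B3LYP-D3(BJ)/def2-SVP in the gas phase, and a barrier is counted from the complex of the two partners. Splitting the electronic barrier into its parts, the 25.2 kcal/mol of electronic energy to distort partner A, the 8.8 kcal/mol of electronic energy to distort partner B and the electronic interaction energy of -23.9 kcal/mol between them add up to the barrier of 10.1 kcal/mol in electronic energy above the separated molecules at B3LYP-D3(BJ)/def2-SVP in the gas phase.

Where does the path end? The computed ring lies at a reaction energy in free energy (low modes after Grimme, 1 M) between the minima at the two ends of the path at ωB97M-V/def2-TZVP//B3LYP-D3(BJ)/def2-SVP in the gas phase that comes to -16.9 kcal/mol.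

That leaves the height of the climb itself. The calculation finds a barrier in free energy (low modes after Grimme, 1 M) above the complex of the two partners at ωB97M-V/def2-TZVP//B3LYP-D3(BJ)/def2-SVP in the gas phase that comes to 26.8 kcal/mol. The blind forecast of 24.0 kcal/mol for the barrier in free energy (low modes after Grimme, 1 M) above the complex of the two partners at ωB97M-V/def2-TZVP//B3LYP-D3(BJ)/def2-SVP in the gas phase came out 2.8 kcal/mol too low.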